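How high is the barrier for this step, and can you judge it from the drawing alone? Begin with the drawing itself. `[Pd+:5](<-[OH:2][B-:6](O)([c:4]1ccc(F)cc1)O)(<-[P:1](C(C)(C)C)(C(C)(C)C)C(C)(C)C)[c:3]1nc2c(cccc2)cc1-c1cc(-c2ccccc2)nn1C(=O)O>>[Pd:5]([c:3]1c(cc2ccccc2n1)-c1cc(nn1C(O)=O)-c1ccccc1)(<-[P:1](C(C)(C)C)(C(C)(C)C)C(C)(C)C)(<-[OH:2][B:6](O)O)[c:4]1ccc(F)cc1` What happens here is an aryl transfer from boron to palladium (a transmetalation). Read the metal first: Pd5 carries P1, O2 and C3, and C3 sits in a quinoline ring whose neighbouring carbon holds a pyrazole ring with a phenyl group and, on nitrogen, a carboxylic acid. P1 belongs to tri-tert-butylphosphine. Now read boron: B6 carries O2, further hydroxy groups and C4, the ipso carbon of a fluorophenyl ring, and the formal charges sit as a cation on Pd5 and an anion on B6. C4 already touches Pd5 at the start, though the drawing shows no bond between the two. This is a single step of the cycle, from a complex treated as already formed. The bond Pd5-C4 is completed, and C4-B6 is lost. Both geometries and energies come from OrbMol v2, a neural network potential.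

The forecaster, who saw only the drawing, began from the tight ring in which O2 bridged Pd5 and B6 while C4 already leaned onto the metal, and judged that much of the organising had been paid for. A cationic, electron-poor metal facing a negatively charged boron promised a ready flow of charge toward Pd5, which pointed to a modest barrier. The cost that remained came, in this thinking, from the strained ring, from placing C4 opposite the strongly donating P1, and from tert-butyl groups crowding the quinoline ring on C3. The step looked clearly downhill, as separated charges collapsed to a neutral complex, a strong bond between metal and aryl group formed, and boron became a neutral boric acid held through O2. An exothermic step suggested a saddle point early to midway, with the new bond from Pd5 to C4 almost formed yet held long by the phosphine opposite, and with C4-B6 stretched only moderately.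

What did the calculation find? The scale is gas-phase electronic energy, from the starting form, except where stated. The answer to the opening question is a barrier of 11.9 kcal/mol in electronic energy. The barrier belongs to a single starting conformer. Beside it stands a barrier of 10.7 kcal/mol in free energy at 298 K, low modes treated after Grimme. On the barrier in electronic energy the forecaster gave 9.0 kcal/mol, which is 2.9 kcal/mol too low. Where does the step end? The step ends 3.2 kcal/mol below its start in electronic energy, and in free energy at 298 K the end lies at -3.9 kcal/mol against the start. The same profile gives 15.1 kcal/mol in electronic energy for the reverse step. On end minus start in electronic energy the forecaster offered -14.0 kcal/mol, which is 10.8 kcal/mol too low. Where does the transition state sit? At the transition state Pd5-C4 is 2.14 Å; it is 2.38 Å in the first minimum and 2.06 Å in the second minimum. On the forming bond at the transition state the forecaster gave 2.24 Å, which is 0.10 Å too long. In the first minimum C4-B6 is 1.65 Å, at the saddle point 2.07 Å. The forecast of 1.85 Å for the breaking bond at the transition state ended up 0.22 Å too short. What happens at boron meanwhile? At the transition state B6-O2 is 1.47 Å; it is 1.54 Å in the first minimum and 1.39 Å in the second minimum. The total of the angles between the oxygens at B6 reads 345° at the saddle, against 328° in the first minimum and 360° in the second minimum. And on the metal? Pd5-O2 passes from 2.17 Å in the first minimum to 2.20 Å at the saddle. Pd5-C3 comes to 1.97 Å in the transition structure, against 1.95 Å in the first minimum and 1.97 Å in the second minimum. At the transition state the four atoms on Pd5 pair off, C4 across from P1 and O2 across from C3. At the saddle point the angle P1-Pd5-C4 is 169°, in the second minimum 173°. The potential was fitted to ωB97M-V in def2-TZVPD.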